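Take the step as drawn: `COC(=O)[C@@:4]12[C@](C)(CO)C[C@@H:8]([CH:6]=[CH:9]1)[O:7][C:5]2=O>>COC(=O)[C:4]1=[CH:9][CH:6]=[CH:8]C[C@@]1(C)CO.O=[C:5]=[O:7]`. What do the structures show around the reacting atoms? C4 carries the methyl ester group and is joined to C5, the lactone carbonyl carbon, and to C9. Beside C4 stands a quaternary carbon with a methyl and a hydroxymethyl group. C8 carries O7 and a methylene that links it to that quaternary carbon. O7 joins C8 to C5. C4-C5 breaks and C8-O7 breaks, so carbon dioxide leaves. C4-C9 rises to a double bond, C6-C8 rises to a double bond, C5-O7 rises to a double bond, and C9-C6 drops to a single bond.

As drawn, from left to right, this step is a retro-Diels-Alder loss of carbon dioxide from the bicyclic adduct of a 2-pyrone and an alkene.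

How high is the saddle point of this step? Which kind of energy does that height refer to, and from which point is it counted? A sceptic wants these fixed ahead of any figure: the level is ωB97M-V/def2-TZVP//B3LYP-D3(BJ)/def2-SVP in the gas phase and the energies are given in electronic energy, unless something else is named; a barrier is counted from the reactant at its lowest located minimum. On that convention the calculation finds a barrier in electronic energy above the reactant at its lowest located minimum at ωB97M-V/def2-TZVP//B3LYP-D3(BJ)/def2-SVP in the gas phase that comes to 35.0 kcal/mol.

What has to be known next is the effect of zero-point energy. With it included, the step shows a barrier in electronic energy with zero-point energy above the reactant at its lowest located minimum at ωB97M-V/def2-TZVP//B3LYP-D3(BJ)/def2-SVP in the gas phase that comes to 32.6 kcal/mol. Going from electronic energy to electronic energy with zero-point energy at B3LYP-D3(BJ)/def2-SVP in the gas phase lowers the barrier, counted from the reactant at its lowest located minimum, by 2.4 kcal/mol.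

What of heat? The enthalpy of activation is the difference in enthalpy between the saddle point and the reactant, which adds zero-point and thermal energy to the electronic energy. For this step that quantity appears as a barrier in enthalpy above the reactant at its lowest located minimum at ωB97M-V/def2-TZVP//B3LYP-D3(BJ)/def2-SVP in the gas phase that comes to 32.9 kcal/mol.

Does the free energy give another figure? The computed value is a barrier in free energy (harmonic, 1 atm) above the reactant at its lowest located minimum at ωB97M-V/def2-TZVP//B3LYP-D3(BJ)/def2-SVP in the gas phase that comes to 32.0 kcal/mol. Going from electronic energy to free energy (harmonic, 1 atm) at B3LYP-D3(BJ)/def2-SVP in the gas phase lowers the barrier, counted from the reactant at its lowest located minimum, by 3.0 kcal/mol.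

And the treatment of the low modes? Here the calculation has a barrier in free energy (low modes after Grimme, 1 atm) above the reactant at its lowest located minimum at ωB97M-V/def2-TZVP//B3LYP-D3(BJ)/def2-SVP in the gas phase that comes to 32.2 kcal/mol.

What about the standard state? The harmonic treatment at that state yields a barrier in free energy (harmonic, 1 M) above the reactant at its lowest located minimum at ωB97M-V/def2-TZVP//B3LYP-D3(BJ)/def2-SVP in the gas phase that comes to 32.0 kcal/mol. With the low modes treated after Grimme, the step has a barrier in free energy (low modes after Grimme, 1 M) above the reactant at its lowest located minimum at ωB97M-V/def2-TZVP//B3LYP-D3(BJ)/def2-SVP in the gas phase that comes to 32.2 kcal/mol.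

From where else can the count begin? The minimum at the reactant end of the path is a starting point of its own, and from it the calculation finds a barrier in electronic energy above the minimum at the reactant end of the path at ωB97M-V/def2-TZVP//B3LYP-D3(BJ)/def2-SVP in the gas phase that comes to 35.0 kcal/mol.

Where does the step lead? The step shows a -16.3 kcal/mol reaction energy in electronic energy between the minima at the two ends of the path at B3LYP-D3(BJ)/def2-SVP in the gas phase. It also shows a -11.9 kcal/mol reaction energy in electronic energy between the minima at the two ends of the path at ωB97M-V/def2-TZVP//B3LYP-D3(BJ)/def2-SVP in the gas phase.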